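Which groups sit on the reacting atoms? The reaction as drawn is `FC(F)(F)[C:3]([C:6]1=[C:5]([CH3:8])CCCC1)=[O:1]>>FC(F)(F)/[C:3](=[C:6]1\CCCC[C:5]1=[CH2:8])[OH:1]`. C3 carries the trifluoromethyl group and the carbonyl oxygen O1, and its remaining bond runs to the ring carbon C6. C6 and C5 share the double bond of a six-membered carbon ring, and C5 carries the methyl carbon C8, which holds the named hydrogen H8.

The step drawn here, read from left to right, is a [1,5] sigmatropic shift of hydrogen from a methyl group, cis to the carbonyl group, to the oxygen of an enone or enal, giving a dienol.

Which bonds change? The C8-H8 bond breaks and the new O1-H8 bond forms. Between the two ends of the step, C3-O1 drops to a single bond, C6-C3 rises to a double bond, C5-C6 drops to a single bond and C8-C5 rises to a double bond.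

What is new in the product? In `[CH2:8]=[C:5]1CCCC/[C:6]1=[C:3](/[OH:1])C(F)(F)F`, C3 bears a hydroxyl group and C8 is a methylene end on C5. The neighbouring ring carbons C5 and C6 each bear an exocyclic double bond, and the ring itself holds no double bond.

In this class one molecule passes through the saddle point; its barriers here are measured from the reactant at its lowest located minimum, at B3LYP-D3(BJ)/def2-SVP, gas phase, on that level's own geometries and harmonic frequencies. A barrier with zero-point energy is the electronic barrier plus the change in the energy that vibrations retain at absolute zero. A barrier of 25.3 kcal/mol with zero-point energy stands beside this step's electronic barrier of 28.3 kcal/mol: the correction is -3.0 kcal/mol. Four in five of 225 counted steps of the class show a correction from -2.8 kcal/mol to -2.5 kcal/mol, median -2.6 kcal/mol; this step's correction lies under that range. With only the electronic barrier of a further step in hand: take off 2.6 kcal/mol, keep 0.2 kcal/mol as margin; at least four of five counted steps lay inside. Checked on this step itself: 25.7 kcal/mol from the rule, 25.3 kcal/mol from the calculation, a distance of 0.4 kcal/mol, outside the margin.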